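Start with what sits on the reacting atoms. The nitrone `CC/[CH:5]=[N+:8](/C)[O-:9]` has an ethyl group and one hydrogen on C5, a methyl group on N8 with the positive formal charge, and O9 as the negatively charged end. Its partner, the alkyne `FC(F)C[C:1]#[CH:6]`, has one hydrogen on the terminal carbon C6, while C1 carries a difluoroethyl group.

Two ring closures are open to this pair, and each joins C5 and O9 to the two alkyne carbons. On one path the substituted carbon goes to oxygen: `CC/[CH:5]=[N+:8](/C)[O-:9].FC(F)C[C:1]#[CH:6]>>CC[C@H:5]1[N:8](C)[O:9][C:1](CC(F)F)=[CH:6]1`. Here C5-C6 forms and O9-C1 forms, and the difluoroethyl group ends up on the ring carbon bonded to oxygen. On the other path the substituted carbon goes to carbon: `CC/[CH:5]=[N+:8](/C)[O-:9].FC(F)C[C:1]#[CH:6]>>CC[C@@H:5]1[N:8](C)[O:9][CH:6]=[C:1]1CC(F)F`. Here C5-C1 forms and O9-C6 forms, and the difluoroethyl group ends up on the ring carbon right beside C5, the carbon that bears the ethyl group. Both products are five-membered rings holding C5, N8, O9 and the two alkyne carbons, with a carbon-carbon double bond in the ring, and on both paths C5-N8 drops to a single bond.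

The forecaster reasoned that C1 arriving at C5 would bring the difluoroethyl and ethyl groups close to each other on adjacent ring atoms. It reasoned that C1 going to O9 would keep those two groups apart. The forecaster pictured the filled orbital of the nitrone meeting the empty orbital of the alkyne. It thought that the filled orbital would be largest on O9 and that the empty one would be larger on C6. It mistakenly expected that pairing to favour a carbon-carbon bond to C6 and a carbon-oxygen bond to C1, though matching those larger ends would instead join O9 to C6 and leave C5 to bond to C1. The forecaster judged that the difluoroethyl group would reinforce this supposed preference modestly. On that mistaken reading, the forecaster expected that these arguments would pull the same way. The forecaster thought that the path with the substituted carbon at oxygen would have the lower barrier. The forecaster guessed a size for the gap between the two barriers.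

Unless something else is named, an energy here is an electronic energy at ωB97M-V/def2-TZVP on geometries from B3LYP-D3(BJ)/def2-SVP in the gas phase and a barrier is counted from the separated molecules. Now the two barriers. The blind forecast that the substituted carbon at oxygen path would have the lower barrier holds: the barrier in electronic energy above the separated molecules at ωB97M-V/def2-TZVP//B3LYP-D3(BJ)/def2-SVP in the gas phase on the substituted carbon at carbon path, 13.9 kcal/mol, is higher than that on the substituted carbon at oxygen path, 11.2 kcal/mol. On the size of the separation, the blind forecast of 2.5 kcal/mol for the gap by which the substituted carbon at oxygen path would lie below the other, both barriers taken in electronic energy above the separated molecules at ωB97M-V/def2-TZVP//B3LYP-D3(BJ)/def2-SVP in the gas phase, came out 0.2 kcal/mol too small, which counts as a hit.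

Between the two ring closures, the substituted carbon at oxygen path is favoured over the substituted carbon at carbon path, of the paths computed, and the barrier in electronic energy above the separated molecules at ωB97M-V/def2-TZVP//B3LYP-D3(BJ)/def2-SVP in the gas phase of the substituted carbon at oxygen path lies 2.7 kcal/mol below that of the substituted carbon at carbon path. Another pair of barrier figures sits beside these: the barrier in electronic energy above the separated molecules at B3LYP-D3(BJ)/def2-SVP in the gas phase on the substituted carbon at oxygen path, 5.8 kcal/mol, is lower than that on the substituted carbon at carbon path, 8.3 kcal/mol. The products can be set side by side too: the reaction energy in electronic energy between the separate, relaxed molecules of the two sides at ωB97M-V/def2-TZVP//B3LYP-D3(BJ)/def2-SVP in the gas phase on the substituted carbon at carbon path, -49.8 kcal/mol, is higher than that on the substituted carbon at oxygen path, -52.0 kcal/mol.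

What do the two transition states look like? By bond order is meant the Wiberg bond order in the IAO basis, by charge the IAO charge, at B3LYP-D3(BJ)/def2-SVP. The transition state is early in both paths. Now the new bonds, one path at a time. C5-C6 stands at 36% of its change in bond order at the transition state of the substituted carbon at oxygen path, and O9-C1 stands at 26% of its change in bond order. The other path joins the same nitrone atoms to the opposite alkyne ends. C5-C1 stands at 33% of its change in bond order at the transition state of the substituted carbon at carbon path, and O9-C6 stands at 30% of its change in bond order. Put in a single line for that path, at the transition state of the substituted carbon at carbon path, C5-C1 and O9-C6 are about equally far along.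

Now the charges on the reacting atoms. At the carbon of the nitrone, the charge on C5 at the transition state of the substituted carbon at carbon path, -0.03 e, and that at the transition state of the substituted carbon at oxygen path, -0.01 e, are about the same. At the oxygen end, the charge on O9 at the transition state of the substituted carbon at carbon path, -0.43 e, is more positive than that at the transition state of the substituted carbon at oxygen path, -0.48 e. On the alkyne side the calculation has C6 with a charge of -0.27 e at the transition state of the substituted carbon at oxygen path and C1 with a charge of 0.02 e. The same two carbons come in as C6 with a charge of -0.16 e at the transition state of the substituted carbon at carbon path and C1 with a charge of -0.11 e.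

Does the charge on O9 at the transition state go along with the barrier here?

In this pair the lower barrier in electronic energy above the separated molecules at ωB97M-V/def2-TZVP//B3LYP-D3(BJ)/def2-SVP in the gas phase goes with the more negative charge on O9 at the transition state.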